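Which bonds have to be made and broken in `C[C@H:2]1[CH:5]=[C:7](c2ccccc2F)[O:8]1>>C/[CH:2]=[CH:5]/[C:7](c1ccccc1F)=[O:8]`? Look at the oxygen, O8, and you have the answer: one bond has to break, O8-C2, the link from the ring oxygen to the carbon with the methyl group. The step drawn here, read from left to right, is a four-electron ring opening of a 2H-oxete.

Now let us walk round the molecule on the left. What do you see there? It is a four-membered ring of one oxygen and three carbons, with one double bond inside the ring. Going round, you meet C2, C5, C7 and O8, and then you are back at C2. C2 is a saturated carbon: it carries a methyl group and one hydrogen, and it is a stereocentre, drawn with a defined configuration. C5 carries one hydrogen and is doubly bonded to C7. C7 carries the aryl group and is also bonded to O8, so the ring oxygen is an enol ether oxygen.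

What stands on the right? An open chain: a ketone at C7 with the aryl group still in place, and a carbon-carbon double bond between C5 and C2, drawn as the trans alkene, with the methyl group still on C2. That carbon is now an alkene carbon, and the stereocentre is gone.

What has to happen beyond the one break? Three further bonds change, all between atoms that stay joined. O8-C7 rises to a double bond. C5-C2 rises to a double bond. C7-C5 drops to a single bond. Follow the atoms and you can check this yourself. What happens to O8? It starts with two single bonds, to C2 and to C7, and ends with one double bond to C7. And C5? It starts doubly bonded to C7 and ends doubly bonded to C2, keeping its hydrogen.

Finally, what do the reacting atoms bear? You have the methyl group at C2, a hydrogen at C5 and the aryl group at C7. That aryl group is an ortho-fluorophenyl group: the fluorine stands on the ring carbon next to the one bonded to C7.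

Energies are electronic, at B3LYP-D3(BJ)/def2-SVP in the gas phase, counted from the minimum at the reactant end of the path; how far a bond has come means the share made of its change in Wiberg bond order between the path's two ends. 23.0 kcal/mol is the barrier, -25.1 kcal/mol the reaction energy. The saddle point in numbers: O8-C2 1.97 Å (bond order 0.51). The breaking bond has come 46% of its way at the saddle point; the 209 steps of its class computed alike show a median of 48%, eight of ten between 45% and 57%: this step lies at the lower edge of that span, within a point of its end. Of these steps the half with a reaction energy of -27.6 kcal/mol or under has its saddle points at a median of 48%, the other half at 50%: 2 points apart, the more downhill half the less far along, but step by step the tie is weak (a correlation of +0.23 between reaction energy and progress; under +0.50): in this class the two halves do not part clearly; this step is of the less downhill half. Three classes computed alike, in the order of their median reaction energies, each with that median and with the median of how far the bonds have come at its saddle points: an epoxidation of an alkene by a peracid (the Prilezhaev reaction), 120 steps: -52.6 kcal/mol, 28%; this step's class, 209 steps: -27.6 kcal/mol, 48%; a [1,5]-sigmatropic shift of a silyl group around a cyclopentadiene ring, 152 steps: +1.4 kcal/mol, 51%. In this step's class the bonds have come within 9 points of the class's median in eight of ten or more of the steps: so much to allow for on a next step of the class.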